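Look at `O=[CH:2][CH2:8][N:4]=[O:9]>>O=[CH:2][N+:4]([O-:9])=[CH2:8]` and ask which bonds have to be made and broken: C2-N4 forms and C8-C2 breaks. In this step, as in every member of its class, a carbon-nitrogen bond forms, a carbon-carbon bond breaks, a carbon-nitrogen single bond becomes a double bond and a nitrogen-oxygen double bond becomes a single bond; the members are steps that start from one molecule, all from a public data set and recomputed here. The sorting looks at the changing bonds and at which of them share an atom, at nothing beyond in the molecule; the members hold up to 8 non-hydrogen atoms.

What do you start from? The reactant is an open chain of five non-hydrogen atoms: an aldehyde group with C2 as its carbon, the methylene carbon C8, and a nitroso group made up of N4 and O9. C2 bears one hydrogen and the aldehyde oxygen. C8 bears two hydrogens and stands between C2 and N4. N4 is joined to O9 by a double bond, and you will find a formal charge on none of these atoms as drawn. Which partner does the aldehyde group have at each end of the step? It is bonded through C2 to C8 in the reactant and through C2 to N4 in the product. What happens between N4 and its other two neighbours? C8-N4 rises to a double bond, and N4-O9 drops to a single bond. What is new in the product? It is a nitrone: N4 now bears a formyl group and a formal positive charge, O9 bears a formal negative charge, and C8 is a methylene end. At the saddle point, three of the four labelled atoms form a ring, and the other labelled atom lies outside it.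

In this class one molecule passes through the saddle point; its barriers here are measured from the minimum at the reactant end of the path, at B3LYP-D3(BJ)/def2-SVP, gas phase, on that level's own geometries and harmonic frequencies. A barrier with zero-point energy is the electronic barrier plus the change in the energy that vibrations retain at absolute zero. This step's barrier goes from 33.4 kcal/mol in electronic energy to 32.9 kcal/mol with zero-point energy: by -0.5 kcal/mol. The class is counted over 31 steps: their median correction is -1.7 kcal/mol, and four in five of them fall between -2.4 kcal/mol and -1.0 kcal/mol; the step told here lies over that range. The rule to carry over: electronic barrier less 1.7 kcal/mol gives the barrier with zero-point energy, within 0.7 kcal/mol for at least four in five counted steps. Applied here the rule yields 31.7 kcal/mol, the calculation 32.9 kcal/mol; that leaves 1.2 kcal/mol, which is outside the margin.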